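`CC[C:5]#[N+:6][CH2-:8].COB(OC)[C:2]#[CH:7]`

Let us walk through this one slowly. Start with the ring of atoms in which the bonds change: C5, N6, C8, C2 and C7, five atoms in all. Three of them come from `CC[C:5]#[N+:6][CH2-:8]`, where C5 carries an ethyl group and a triple bond to N6, N6 bears the formal positive charge, and the methylene end C8 bears the formal negative charge. The other two come from `COB(OC)[C:2]#[CH:7]`, an alkyne in which C2 holds the boron with its two methoxy groups and C7 holds only a hydrogen.

What has to happen to reach `CC[C:5]1=[N:6][CH2:8][C:2](B(OC)OC)=[CH:7]1`? Read it off the drawings. C5-C7 forms. C8-C2 forms. Inside the three-atom partner, C5-N6 drops from a triple to a double bond as drawn. Inside the alkyne, C7-C2 goes from triple to double as drawn. The formal charges on N6 and C8 are gone in the product, and the boron group ends up on the ring carbon next to the methylene.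

So you have two new carbon-carbon bonds, each at a different end of the alkyne. That leaves you with questions. Where do the four end atoms stand at the beginning of the stretch in which the bonds change? Where on that stretch does the transition state lie? How high is it? At what point has each new bond covered the middle of its change? And does the path pause anywhere between the two closures?

Two conventions are needed. For the bonds, by bond order is meant the Wiberg bond order in the IAO basis, by charge the IAO charge. For the energies, the level is B3LYP-D3(BJ)/def2-SVP in the gas phase and the energies are given in electronic energy, unless something else is named; a barrier is counted from the complex of the two partners.

Now go to the reactant end and look at the two gaps, the one between C5 and the hydrogen-bearing C7 and the one between C8 and the boron-bearing C2: at 3% of the stretch of the path in which the bonds change the electronic energy at B3LYP-D3(BJ)/def2-SVP in the gas phase is 2.8 kcal/mol above the complex of the two partners, with C5-C7 at 2.61 Å (bond order 0.10), C8-C2 at 2.97 Å (0.05).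

Where is the top? The calculation finds that the transition state lies at 22% of the stretch of the path in which the bonds change. Seen through the bond changes, judged by how far the bond changes have come, the transition state is early.

Move on past the top and keep your eye on the same two distances and on the sign of the energy. In the computed path, at 48% of the stretch of the path in which the bonds change the electronic energy at B3LYP-D3(BJ)/def2-SVP in the gas phase is 5.1 kcal/mol below the complex of the two partners, with C5-C7 at 1.92 Å (bond order 0.65), C8-C2 at 2.49 Å (0.37).

You asked about the midpoints of the two closures. For the bond at the ethyl-bearing carbon, C5-C7 is half changed at 43% of the stretch of the path in which the bonds change. For the bond at the methylene end, C8-C2 is half changed at 62% of that stretch.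

Is there a resting place on the way? As for the form of the path, the path runs in one stage.

That leaves the height. The saddle point stands for a 4.1 kcal/mol barrier in electronic energy above the complex of the two partners at B3LYP-D3(BJ)/def2-SVP in the gas phase. On the same geometries, the second method gives a 6.2 kcal/mol barrier in electronic energy above the complex of the two partners at ωB97M-V/def2-TZVP//B3LYP-D3(BJ)/def2-SVP in the gas phase.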